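The bonds you have to make and break can be read straight from the drawn reaction: `CC(C)(C)C[C:6](C)=[O+:4][BH3-:8]>>CC(C)(C)C[C@H:6](C)[O:4][BH2:8]`. As drawn, from left to right, this step is a hydride shift from boron to carbon in the Lewis adduct of a borane and a carbonyl compound. Which bond has to be made? H8-C6 forms, and it is the one new bond in the drawing. Which has to be broken? B8-H8 breaks, so the hydrogen named H8 leaves boron and ends up on carbon.

Now look at the reactant as a whole. What is it? It is a ketone with a boron on its oxygen: O4 is doubly bonded to C6 and singly bonded to B8, and the drawing gives O4 a formal positive charge and B8 a formal negative charge. What sits on C6? A methyl group and a methylene group, and that methylene carries a tert-butyl group. C6 bears no hydrogen in this structure. What sits on B8? Three hydrogens, H8 among them, and O4.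

The carbon-oxygen link changes as well: C6-O4 drops to a single bond. B8-O4 is drawn as a single bond on both sides, so the drawing alone shows no change there.

And the product? C6 now bears the former H8, O4, the methyl group and the methylene group, four different substituents, and the drawing gives it a defined configuration. O4 is singly bonded to C6 and to B8, B8 bears two hydrogens, and neither O4 nor B8 carries a formal charge.

Counted from the reactant at its lowest located minimum: electronic energies, gas phase, geometries from B3LYP-D3(BJ)/def2-SVP throughout. Between B3LYP-D3(BJ)/def2-SVP and ωB97M-V/def2-TZVP this step's barrier moves by -1.8 kcal/mol: from 17.1 kcal/mol to 15.3 kcal/mol. The class's own record, 30 steps computed alike: a median move of -1.6 kcal/mol, eight of ten from -2.8 kcal/mol to -0.9 kcal/mol: this step lies inside that span. A next step of this class computed alike: its barrier at B3LYP-D3(BJ)/def2-SVP plus the class's median, give or take 1.2 kcal/mol, is what to expect at ωB97M-V/def2-TZVP: it held in eight of ten or more of these steps. For this step too the sum came within the allowance: 15.5 kcal/mol, 0.2 kcal/mol from its barrier at ωB97M-V/def2-TZVP.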